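`C[C@@H:7]1[CH:4]=[C:3](c2cccc([N+](=O)[O-])c2)[CH2:1][S:9]1(=O)=O`

Notes on one swap at C3. Drawn with labels, the two reactants are `C[C@@H:7]1[CH:4]=[C:3](c2cccc([N+](=O)[O-])c2)[CH2:1][S:9]1(=O)=O` and `C[Si](C)(C)O[C:3]1=[CH:4][C@@H:7](C)[S:9](=O)(=O)[CH2:1]1`. The ring holds five atoms, one sulfur and four carbons. Walking round it: S9 carries two oxygens and is bonded to C1 and C7, C1 is a methylene, C7 carries a methyl group, and C3 and C4 share the ring double bond. The two molecules differ only in the group on C3: a 3-nitrophenyl group in one, a trimethylsiloxy group in the other. The atom bonded to C3 is a ring carbon in the 3-nitrophenyl member and an oxygen in the trimethylsiloxy member.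

The step, as drawn for the 3-nitrophenyl member: `C[C@@H:7]1[CH:4]=[C:3](c2cccc([N+](=O)[O-])c2)[CH2:1][S:9]1(=O)=O>>C/[CH:7]=[CH:4]/[C:3](c1cccc([N+](=O)[O-])c1)=[CH2:1].O=[S:9]=O`. C7-S9 breaks, C1-S9 breaks, and S9 leaves with its two oxygens as sulfur dioxide. C7-C4 rises to a double bond, C3-C1 rises to a double bond, and C4-C3 drops to a single bond. C3 keeps its three neighbours throughout. The group therefore sits next to C1, one end of a breaking bond, and two bonds away from C7, the end of the other.

How high is the barrier in each member? What happens at C1-S9 and C7-S9 at each transition state? Where does the step end?

Convention for these notes: unless the sentence names something else, read every energy as electronic energy at ωB97M-V/def2-TZVP on geometries from B3LYP-D3(BJ)/def2-SVP in the gas phase and every barrier as measured from the reactant at its lowest located minimum. What does the swap do to the barrier? Going from the trimethylsiloxy member to the 3-nitrophenyl member raises the barrier in electronic energy above the reactant at its lowest located minimum at ωB97M-V/def2-TZVP//B3LYP-D3(BJ)/def2-SVP in the gas phase by 2.6 kcal/mol, from 29.4 kcal/mol to 32.0 kcal/mol.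

Now the transition states. Bond orders are Wiberg bond orders in the IAO basis, at B3LYP-D3(BJ)/def2-SVP. The group stands on C3, and C3 is bonded to C1. The bond to ask about now is C1-S9, and then C7-S9, at the carbon with the methyl group. How do these two stand to each other? Taking the pair in turn, at the transition state of the trimethylsiloxy member, C1-S9 is less advanced than C7-S9. Turning to the other group on C3, at the transition state of the 3-nitrophenyl member, C7-S9 is further along than C1-S9.

How do the two members compare in overall progress? The two members are about the same in the mean share of their change in bond order that the two breaking bonds have made, the share of its change in bond order that C7-S9 has made, the share of its change in bond order that C1-S9 has made and the synchronicity, all at the transition state. As for the place on the path, the transition state is central in both members.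

The step ends at the open-chain diene, `C=C(/C=C/C)c1cccc([N+](=O)[O-])c1` or `C=C(/C=C/C)O[Si](C)(C)C`, with sulfur dioxide `O=S=O` beside it. For the energy of that end point, the reaction energy in electronic energy between the separate, relaxed molecules of the two sides at ωB97M-V/def2-TZVP//B3LYP-D3(BJ)/def2-SVP in the gas phase for the trimethylsiloxy member, 16.6 kcal/mol, and that for the 3-nitrophenyl member, 17.2 kcal/mol, are about the same.

For a second look at the two barriers, the barrier in electronic energy above the reactant at its lowest located minimum at B3LYP-D3(BJ)/def2-SVP in the gas phase for the trimethylsiloxy member, 15.1 kcal/mol, is lower than that for the 3-nitrophenyl member, 19.0 kcal/mol.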